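First, the forecaster thought of the acetyl group on the diazo carbon. I want the whole drawing in front of me before I follow that thought. Here it is: `CC(=O)[CH:4]=[N+:8]=[N-:5].CCC[C:1](C)=[CH2:9]>>CCC[C@:1]1(C)[N:5]=[N:8][C@H:4](C(C)=O)[CH2:9]1`. As drawn, from left to right, this step is a 1,3-dipolar cycloaddition of a diazo compound to an alkene. Partner A is `CC(=O)[CH:4]=[N+:8]=[N-:5]`, which bears C4, N5 and N8, and partner B is `[CH2:9]=[C:1](C)CCC`, which bears C1 and C9.

I read the atoms one by one. C4 carries a hydrogen and the acetyl group. N8 is the middle nitrogen. N5 is the terminal nitrogen. C9 is the methylene end of the alkene. C1 carries a methyl group and a propyl group. C4-C9 forms. N5-C1 forms. That makes two new bonds. C4-N8 drops to a single bond. C9-C1 drops to a single bond. The drawn product ring holds C1, N5, N8, C4 and C9, so it has five atoms. The acetyl group stays on C4 as a substituent of that ring. The methyl and propyl groups stay on C1.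

Now I follow the forecaster's line, one step at a time. The forecaster reasoned that the acetyl group would pull electron density out of the dipole. The forecaster thought that this pull should make the carbon end electrophilic, which is probably mistaken, since the diazo carbon normally stays the nucleophilic end even with an acetyl group on it. The forecaster pictured C9 as modestly electron-rich. C1 should be better able to carry positive character. The forecaster judged the electronic match to be mild. It inferred a barrier from that mild match, counted above the complex of the two partners.

Then the lengths. The forecaster expected C4-C9 to be the shorter forming bond. It reasoned that this contact would reach the open methylene end and, on its view of C4 as electrophilic, would be the electronically favoured one. The forecaster expected N5-C1 to be clearly longer. It pictured N5 reaching for a carbon with a methyl and a propyl group. With both forming bonds still long and the pi systems only partly disrupted, the transition state should sit on the early side of the path.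

I turn to the calculation. Unless the sentence names something else, read every energy as electronic energy at ωB97M-V/def2-TZVP on geometries from B3LYP-D3(BJ)/def2-SVP in the gas phase and every barrier as measured from the complex of the two partners. I start by pulling the two partners apart at the saddle point and pricing each shape. The bill for partner A is 24.1 kcal/mol of electronic energy to distort partner A into its transition-state shape at B3LYP-D3(BJ)/def2-SVP in the gas phase. The bill for partner B is 8.7 kcal/mol of electronic energy to distort partner B into its transition-state shape at B3LYP-D3(BJ)/def2-SVP in the gas phase. The electronic distortion energy of partner A at B3LYP-D3(BJ)/def2-SVP in the gas phase, 24.1 kcal/mol, is larger than that of partner B, 8.7 kcal/mol. Against those two bills stands an electronic interaction energy of -16.8 kcal/mol between the two distorted partners at the transition state at B3LYP-D3(BJ)/def2-SVP in the gas phase. The 24.1 kcal/mol of electronic energy to distort partner A, the 8.7 kcal/mol of electronic energy to distort partner B and the electronic interaction energy of -16.8 kcal/mol between them add up to the barrier of 16.0 kcal/mol in electronic energy above the separated molecules at B3LYP-D3(BJ)/def2-SVP in the gas phase. Now the climb from the complex, the one I care about. The calculation arrives at a 23.7 kcal/mol barrier at ωB97M-V/def2-TZVP//B3LYP-D3(BJ)/def2-SVP in the gas phase, in electronic energy, above the complex of the two partners. The blind forecast of 22.0 kcal/mol for the barrier in electronic energy above the complex of the two partners at ωB97M-V/def2-TZVP//B3LYP-D3(BJ)/def2-SVP in the gas phase lies 1.7 kcal/mol under the calculated value and counts as a hit. The step then ends in the ring, with a reaction energy of -28.9 kcal/mol at ωB97M-V/def2-TZVP//B3LYP-D3(BJ)/def2-SVP in the gas phase, in electronic energy, between the minima at the two ends of the path.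

Next I look at the saddle point itself. The reacting atoms form a ring of five atoms there. The shape is s-trans: the oxygen of the carbonyl group on C4 lies on the side of its bond to C4 away from the double bond C4-N8. I take the carbon-carbon contact now. The optimised structure has a C4-C9 distance of 2.23 Å at the transition state. The forecast of 2.15 Å for C4-C9 is 0.08 Å shorter than the calculated value and counts as a hit. The finished ring has a C4-C9 distance of 1.54 Å at the product end of the path.

On to the nitrogen-carbon contact. The same saddle point has an N5-C1 distance of 2.22 Å at the transition state. The forecast of 2.50 Å for N5-C1 is 0.28 Å longer than the calculated value. The guess that N5-C1 would be clearly longer than C4-C9 does not hold, as they come out almost equal in length. The finished ring has an N5-C1 distance of 1.50 Å at the product end of the path.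

Lengths alone leave me short of a position on the path, so I need bond orders. Charges are IAO charges and bond orders are Wiberg bond orders in the IAO basis, at B3LYP-D3(BJ)/def2-SVP. I begin with the new bonds. The bond order of C4-C9 at the transition state, 0.36, and that of N5-C1, 0.31, are about the same. The bonds already present in the partners show a bond order of 1.23 for C4-N8 at the transition state, a bond order of 1.52 for C9-C1 and a bond order of 2.25 for N8-N5. How do the bonds change along the path? Along the path the bonds change in one stage. At the transition state, C4-C9 and N5-C1 are about equally far along, with a synchronicity of 0.95 at the transition state. How far along are they? C4-C9 has covered 36% of the way to its product bond order at the transition state. N5-C1 has covered 33% of the way to its product bond order. The two forming bonds have made 35% of their change in bond order on average. The blind forecast that the transition state would be early holds: this is an early transition state.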